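`N#CC[S@:7]([S:8][CH3:2])=[O:3]>>[CH2:2]=[S:8].N#CC[S:7][OH:3]`

`COc1ccccc1[S@@:7](=[O:3])[S:8][CH3:2]>>COc1ccccc1[S:7][OH:3].[S:8]=[CH2:2]`

Taken from left to right as drawn, each of the two reactions is a syn elimination of a thiosulfinate over five centres, giving a thiocarbonyl compound and a sulfenic acid.

The cyanomethyl member and the 2-methoxyphenyl member share the same reacting core. On the left-hand side of each stands one thiosulfinate: S7 carries the oxygen O3 and is joined to S8, and S8 carries a methyl group with carbon C2, one of whose hydrogens is H2. On the right-hand side of each stand two molecules. One is the thiocarbonyl compound, with C2 double-bonded to S8, and it is the same small molecule in both members. The other is the sulfenic acid, in which S7 holds O3 and O3 holds the former H2. The new bond is H2-O3. H2-C2 and S8-S7 are gone. C2-S8 rises to a double bond, and S7-O3 drops to a single bond. The one group that is changed stands on S7: a cyanomethyl group in the cyanomethyl member, a 2-methoxyphenyl group in the 2-methoxyphenyl member. S7 is itself an atom whose bonds change. The group sits directly on it on the left-hand side and on the right-hand side, where S7 belongs to the sulfenic acid.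

The four numbers rest on the structures optimised at B3LYP-D3(BJ)/def2-SVP, on which the harmonic frequencies are computed at the same level; which member has the lower, that is the more negative, reaction energy is said only for differences above 1.0 kcal/mol; only the kind of energy changes; level and medium stay B3LYP-D3(BJ)/def2-SVP and the gas phase; for both members the reaction energy is taken between the separate, relaxed molecules of the two sides, right-hand side less left-hand side; in the free energies the temperature is 298.15 K and each molecule is an ideal gas at 1 atm; one molecule ends as two in both reactions: translation and rotation are gained at the cost of vibration, a gain of entropy that the free energy counts and the electronic energy does not.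

For the reaction energy in electronic energy the calculation returns 19.6 kcal/mol for the cyanomethyl member and 21.2 kcal/mol for the 2-methoxyphenyl member; the cyanomethyl member's reaction energy is the lower of the two, by 1.6 kcal/mol.

Taken in free energy, the reaction energy is 5.8 kcal/mol in the cyanomethyl member's case and 8.0 kcal/mol in the 2-methoxyphenyl member's; the cyanomethyl member's reaction energy is the lower of the two, by 2.2 kcal/mol.

Run the 2-methoxyphenyl member's reaction forwards and the cyanomethyl member's backwards, on paper: the energy of that exchange is the 2-methoxyphenyl member's reaction energy less the cyanomethyl member's.

From electronic energy to free energy, -13.8 kcal/mol is the shift of the cyanomethyl member's reaction energy and -13.2 kcal/mol that of the 2-methoxyphenyl member's; the difference between the two changes by 0.6 kcal/mol, from +1.6 kcal/mol to +2.2 kcal/mol.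

From 64 reactions of this class 82 pairs were formed and counted: the median sizes are 13.8 kcal/mol for the shift of a reaction energy and 0.3 kcal/mol for the change of a difference; in eight pairs out of ten the change stays at 0.7 kcal/mol or less; ranking is possible in electronic energy for 65 pairs: in free energy the ranking comes out the same in 63, opposite in none, too close to call in 2; this pair was itself counted for the class.

For one more pair from the class, the difference in electronic energy is kept as the estimate in free energy, with 0.7 kcal/mol either way covering eight cases out of ten; in 63 of the 65 ranked pairs the lower member stays the same; a difference changes by 0.3 kcal/mol in the median, a reaction energy on its own shifts by 13.8 kcal/mol: at least twice as much; the accuracy of the harmonic treatment is not what these counts test.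

For this pair the rule is off by 0.6 kcal/mol, a miss within the 0.7 kcal/mol that covers eight pairs in ten; and the cyanomethyl member keeps the lower reaction energy from electronic energy to free energy.

How often such an estimate holds was counted on some computed cases of the class; for further cases it may hold less often.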